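`C/[N:3]=[N+:1](\C)[N-:2]c1c(F)c(F)c(F)c(F)c1F.Br[C:9]#[CH:7]`

Bonds to track by label: N3-C9, N2-C7, N3-N1 and C9-C7, all in this reaction: `C/[N:3]=[N+:1](\C)[N-:2]c1c(F)c(F)c(F)c(F)c1F.Br[C:9]#[CH:7]>>C[N:3]1[N:1](C)[N:2](c2c(F)c(F)c(F)c(F)c2F)[CH:7]=[C:9]1Br`.

As drawn, from left to right, this step is a 1,3-dipolar cycloaddition of an azimine to an alkyne.

Two bonds have to be made, N3-C9 and N2-C7, and none breaks outright in the drawing. N3-N1 drops to a single bond. C9-C7 drops to a double bond.

The azimine is a chain of three nitrogens. N3 at one end bears a methyl group and is double-bonded to the middle nitrogen, N1. N1 bears the second methyl group and the formal positive charge. N2 at the other end bears the formal negative charge and a pentafluorophenyl ring, with a fluorine on each ring carbon apart from the one joined to N2.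

The alkyne is bromoacetylene, two carbons joined by a triple bond. C9 bears the bromine and C7 bears the hydrogen. Those two atoms are all that sits on the alkyne.

The labels fix which end goes to which carbon. N3, the methyl-bearing end of the chain, bonds to C9, the carbon with the bromine. N2, the end with the aryl ring, bonds to C7, the carbon with the hydrogen.

New in the product is a ring of five atoms through N3, N1, N2, C7 and C9, and the formal charges of the azimine are gone.

Gas phase, electronic energies, barriers from the separated molecules; the geometries come from B3LYP-D3(BJ)/def2-SVP. At M06-2X/def2-TZVP this step's barrier is 16.3 kcal/mol, at ωB97M-V/def2-TZVP 15.5 kcal/mol: a move by -0.8 kcal/mol. Its class, 255 steps computed alike, has a median of -0.9 kcal/mol for that change, with eight of ten from -1.7 kcal/mol to -0.2 kcal/mol: this step lies inside that span. What to allow for on a next step of this class computed alike: 0.8 kcal/mol around the barrier at M06-2X/def2-TZVP with the class's median added, as in eight of ten or more of these steps. For this step the sum is 15.4 kcal/mol and the barrier at ωB97M-V/def2-TZVP 15.5 kcal/mol: 0.1 kcal/mol apart, within the allowance.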